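The (methoxycarbonyl)methyl member is drawn as `[BH3-:8][NH3+:7].COC(=O)C[N:3]=[C:4](C)C>>[BH2:8][NH2:7].COC(=O)C[NH:3][CH:4](C)C`, and the 4-bromophenyl member as `[BH3-:8][NH3+:7].C[C:4](C)=[N:3]c1ccc(Br)cc1>>[BH2:8][NH2:7].C[CH:4](C)[NH:3]c1ccc(Br)cc1`. Taken from left to right as drawn, the one reaction is a transfer of two hydrogens from an amine borane to an imine and so is the other.

The single change between the two is the group on N3: a (methoxycarbonyl)methyl group in the (methoxycarbonyl)methyl member, a 4-bromophenyl group in the 4-bromophenyl member. On the left-hand side of each stand two molecules: the amine borane, with B8 bonded to N7, and the imine, with N3 doubly bonded to C4. On the right-hand side stand the boron-nitrogen compound, which has lost H8 and H7, and the amine. The right-hand side has the bonds H7-N3 and H8-C4, which the left-hand side does not have. H7-N7 and B8-H8 are gone, and C4-N3 drops to a single bond. On both sides the changed group stands on N3, an atom whose bonds change, and one atom away from C4. The atom that joins it to N3 is a methylene carbon in the (methoxycarbonyl)methyl member, with the ester group further off, and a ring carbon in the 4-bromophenyl member, with the bromine further off, para to N3.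

Lower means further towards the negative; at 1.0 kcal/mol or less apart, two reaction energies are too close to call; for both members the reaction energy is taken between the separate, relaxed molecules of the two sides, right-hand side less left-hand side; the level B3LYP-D3(BJ)/def2-SVP and electronic energy are common to the four reaction energies; reactants and products keep their gas-phase structures, and the solvent model is applied to these in a single-point calculation. The (methoxycarbonyl)methyl member has a reaction energy of -27.9 kcal/mol in the gas phase, the 4-bromophenyl member one of -29.1 kcal/mol: the 4-bromophenyl member is lower in reaction energy by 1.2 kcal/mol. For the reaction energy in a conductor-like polarizable continuum model of acetonitrile the calculation returns -16.1 kcal/mol for the (methoxycarbonyl)methyl member and -18.5 kcal/mol for the 4-bromophenyl member, so that the 4-bromophenyl member lies 2.4 kcal/mol lower. Subtracting the (methoxycarbonyl)methyl member's reaction energy from the 4-bromophenyl member's gives the energy of a formal exchange: the 4-bromophenyl member's reaction forwards, the (methoxycarbonyl)methyl member's backwards. The step from the gas phase to the conductor-like model of acetonitrile changes the reaction energy of the (methoxycarbonyl)methyl member by +11.8 kcal/mol and that of the 4-bromophenyl member by +10.6 kcal/mol; that takes the difference from -1.2 kcal/mol to -2.4 kcal/mol: a change of 1.2 kcal/mol. For 151 pairs from 125 reactions of the class, the median shift of a reaction energy is 10.8 kcal/mol in size, the median change of a difference 0.5 kcal/mol; eight in ten differences change by 1.1 kcal/mol or less; a lower member is named in the gas phase in 95 pairs; in the conductor-like model of acetonitrile that member stays lower in 91, gives way in none, and the call is too close in 4; that count includes this pair. Looking ahead to the next pair of this class, carry the difference in the gas phase over unchanged; eight times out of ten the difference in the conductor-like model of acetonitrile lies within 1.1 kcal/mol of that; of the 95 ranked pairs the ranking survives in 91; the 0.5 kcal/mol of a difference compares with 10.8 kcal/mol for a reaction energy on its own: at least double; the counts compare one setting with the other and give no verdict on the continuum model. Held against that rule, this pair's difference changes by 1.2 kcal/mol, outside the rule's 1.1 kcal/mol; and the 4-bromophenyl member keeps the lower reaction energy from the gas phase to the conductor-like model of acetonitrile.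

How often such an estimate holds was counted on some computed cases of the class; for further cases it may hold less often.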